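`COCC[C:2](=[O:4])[CH2:3][Si:9](C)(C)C>>COCC[C:2]([O:4][Si:9](C)(C)C)=[CH2:3]`

`C[Si:9](C)(C)[CH2:3][C:2](CC1CC1)=[O:4]>>C[Si:9](C)(C)[O:4][C:2](CC1CC1)=[CH2:3]`

One class holds both reactions shown: taken from left to right as drawn, either one is a 1,3-shift of a silyl group from carbon to oxygen.

The methoxymethyl member and the cyclopropyl member share their reacting atoms: the silicon Si9 of a trimethylsilyl group, the methylene carbon C3, the carbonyl carbon C2 and the oxygen O4. Left-hand side, in each member: a ketone, with C2 double-bonded to O4 and singly bonded to C3, and Si9 on C3. Right-hand side: a silyl enol ether, with Si9 on O4 and C3 as a methylene end double-bonded to C2. The Si9-O4 bond is new on the right, and the Si9-C3 bond is gone. C3-C2 rises to a double bond, and C2-O4 drops to a single bond.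

The one difference between the members is the group at the end of the chain on C2. That chain starts with an unlabelled methylene carbon on C2. In the methoxymethyl member, this methylene carries the methoxymethyl group. In the cyclopropyl member, it carries the cyclopropyl group, a three-membered ring joined through one ring carbon. Neither group sits on an atom whose bonds change, and neither sits next to one: the unlabelled methylene stands between the group and C2, on both sides of each reaction.

The level B3LYP-D3(BJ)/def2-SVP and the gas phase are common to the four reaction energies; neither kind of energy has structures of its own: structures and harmonic frequencies are those of B3LYP-D3(BJ)/def2-SVP; reaction energies are ranked with their signs, the more negative being the lower, and not ranked at 1.0 kcal/mol or less apart; one definition serves both members: right-hand side less left-hand side, taken between the reactant and the product, each at its lowest located minimum; each free energy is that of ideal gases at 1 atm and 298.15 K.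

The reaction energies in electronic energy are -2.9 kcal/mol (the methoxymethyl member) and -7.6 kcal/mol (the cyclopropyl member), so that the cyclopropyl member lies 4.7 kcal/mol lower.

The methoxymethyl member has a reaction energy of -4.8 kcal/mol in free energy, the cyclopropyl member one of -7.4 kcal/mol; the cyclopropyl member's reaction energy is the lower of the two, by 2.6 kcal/mol.

Run the cyclopropyl member's reaction forwards and the methoxymethyl member's backwards, on paper: the energy of that exchange is the cyclopropyl member's reaction energy less the methoxymethyl member's.

As the kind of energy changes, the methoxymethyl member's reaction energy shifts by -1.9 kcal/mol, the cyclopropyl member's by +0.2 kcal/mol; that takes the difference from -4.7 kcal/mol to -2.6 kcal/mol: a change of 2.1 kcal/mol.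

From 185 reactions of this class 196 pairs were formed and counted: one reaction energy shifts by 0.5 kcal/mol and a pair's difference by 0.6 kcal/mol (median sizes); in eight pairs out of ten the difference changes by 1.2 kcal/mol at most; for the 145 pairs that can be ranked in electronic energy, the ranking in free energy is the same in 136, reversed in none and too close to call in 9; that count includes this pair.

For a pair of the class that was not counted, the difference in electronic energy is kept as the estimate in free energy, with 1.2 kcal/mol either way covering eight cases out of ten; the ranking is kept in 136 of 145 ranked pairs; in this class one reaction energy alone shifts no more than a difference changes: 0.5 kcal/mol against 0.6 kcal/mol in the median; the 1.2 kcal/mol reflects how the differences scatter, not how accurate the harmonic treatment is.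

In this pair the difference changes by 2.1 kcal/mol, outside the rule's 1.2 kcal/mol; the ranking is the same both times: the cyclopropyl member lies lower in electronic energy and in free energy.

How often such an estimate holds was counted on some computed cases of the class; for further cases it may hold less often.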